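The question: which bonds change in the step `Br[C:3]#[N+:7][O-:2].CN(C)/[CH:1]=[CH:8]/C=O>>CN(C)[C@@H:1]1[O:2][N:7]=[C:3](Br)[C@H:8]1C=O`, what do the reacting atoms bear, and what barrier does the calculation give for it? As drawn, from left to right, this step is a 1,3-dipolar cycloaddition of a nitrile oxide to an alkene.

Two bonds have to be made, C3-C8 and O2-C1, and none has to be broken outright. C3-N7 drops to a double bond, and C8-C1 drops to a single bond. O2-N7 is drawn as a single bond on both sides of the arrow.

The nitrile oxide `[O-:2][N+:7]#[C:3]Br` is an unbranched chain. A bromine atom stands on C3, C3 is joined to N7 by a triple bond, and N7 is joined to O2. N7 carries the formal positive charge and O2 the formal negative charge. C3 bears no hydrogen.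

The alkene `CN(C)/[CH:1]=[CH:8]/C=O` has C1 and C8 as the two carbons of its double bond. C1 bears one hydrogen and a dimethylamino group, joined through its nitrogen. C8 bears one hydrogen and a formyl group. These two groups are drawn trans to each other.

The pairing of the ends is fixed by the labels: C3 joins the carbon with the formyl group, and O2 joins the carbon with the dimethylamino group. At the saddle point the reacting atoms form a ring of five atoms.

The product is a neutral isoxazoline-type ring of five atoms, with the bromine atom still on C3. C1 now bears O2 beside its dimethylamino group, C8 now bears C3 beside its formyl group, and both are drawn as stereocentres.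

The geometries come from B3LYP-D3(BJ)/def2-SVP; the barriers, electronic energies in the gas phase, count from the separated molecules. +1.6 kcal/mol: by so much this step's barrier moves from B3LYP-D3(BJ)/def2-SVP, 3.1 kcal/mol, to B3LYP-D3(BJ)/def2-TZVP, 4.7 kcal/mol. For that change the class's median is +2.9 kcal/mol over 1,453 steps computed alike; eight of ten lie between +2.1 kcal/mol and +4.0 kcal/mol; this step lies under the lower end of that span. The barrier at B3LYP-D3(BJ)/def2-SVP with the class's median added came within 1.1 kcal/mol of the barrier at B3LYP-D3(BJ)/def2-TZVP in eight of ten or more of these steps: allow for as much on a next step of the class. This step's own sum, 6.0 kcal/mol, misses its barrier at B3LYP-D3(BJ)/def2-TZVP by 1.3 kcal/mol: more than the allowance.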